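A forecaster saw the structures, the bonds that change, the level and the medium, and had sight of no number from the calculation; barrier, lengths and bond orders all lay out of view. The drawing in front of it was `COC(=O)C[N+:1](=[CH2:9])[O-:8].O=C[CH:4]=[CH2:3]>>COC(=O)C[N:1]1[CH2:9][CH2:3][C@H:4](C=O)[O:8]1`. The step drawn here, read from left to right, is a 1,3-dipolar cycloaddition of a nitrone to an alkene. Partner A is `[CH2:9]=[N+:1]([O-:8])CC(=O)OC`, which bears N1, O8 and C9, and partner B is `[CH2:3]=[CH:4]C=O`, which bears C3 and C4. C9 and O8 are the ends of the dipole, with N1 between them. C9 carries two hydrogens, and N1 carries the methylene group of the ester arm. C3 is the bare end of the double bond, and C4 bears the formyl group. Two bonds form, C9-C3 and O8-C4, and the product holds a five-membered ring of N1, C9, C3, C4 and O8. C9-N1 and C3-C4 each drop to a single bond.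

The forecaster reasoned that a dipole carbon with no substituent would be an exposed and reactive end. It thought that the ester-bearing methylene group on N1 would do little to the dipole. The aldehyde on C4 was thought to pull electron density out of the double bond and to make C3 the natural site for C9. The forecaster argued that the carbon end of the dipole should lead the attack, and that C9-C3 should be more developed than O8-C4. It judged that a bare dipole carbon and an activated alkene would set the height of the barrier. It expected an early transition state with both new bonds still long. The forecaster guessed one figure for the barrier and one for each new bond.

The setting, unless another is named: electronic energy, ωB97M-V/def2-TZVP//B3LYP-D3(BJ)/def2-SVP, the gas phase, with a barrier measured from the separated molecules. Across the whole step the calculation gives a -34.9 kcal/mol reaction energy between the separate, relaxed molecules of the two sides, in electronic energy at ωB97M-V/def2-TZVP//B3LYP-D3(BJ)/def2-SVP in the gas phase. The path has a single stage. The climb to the transition state comes to a barrier of 7.2 kcal/mol above the separated molecules, in electronic energy at ωB97M-V/def2-TZVP//B3LYP-D3(BJ)/def2-SVP in the gas phase. The blind forecast of 11.0 kcal/mol for the barrier in electronic energy above the separated molecules at ωB97M-V/def2-TZVP//B3LYP-D3(BJ)/def2-SVP in the gas phase came out 3.8 kcal/mol too high. Reaching that point asks for work on both molecules: the electronic distortion energy of partner B at B3LYP-D3(BJ)/def2-SVP in the gas phase, 8.4 kcal/mol, is smaller than that of partner A, 12.3 kcal/mol. Against this stands an electronic interaction energy of -20.5 kcal/mol between the two distorted partners at the transition state at B3LYP-D3(BJ)/def2-SVP in the gas phase.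

The transition state in question is exo, with the formyl group s-cis to the C3-C4 double bond, and has a ring of five reacting atoms. The optimised structure has C9-C3 at 2.05 Å at the transition state. The forecast of 2.15 Å for C9-C3 came out 0.10 Å too long, which counts as a hit. The other new bond appears with O8-C4 at 2.34 Å. The forecast of 2.40 Å for O8-C4 came out 0.06 Å too long, which counts as a hit. For scale, the path ends with C9-C3 at 1.54 Å at the product end of the path and O8-C4 at 1.44 Å.

How far has the electronic change gone at this point? By bond order is meant the Wiberg bond order in the IAO basis, by charge the IAO charge, at B3LYP-D3(BJ)/def2-SVP. Partner A has given up 0.09 e of charge at the transition state, and partner B has taken up 0.09 e of charge at the transition state. Among the old bonds, the computed structure shows a C9-N1 bond order of 1.33 at the transition state, a C3-C4 bond order of 1.48 and an N1-O8 bond order of 1.26. The new bonds stand at a C9-C3 bond order of 0.45 and an O8-C4 bond order of 0.24. C9-C3 has covered 45% of the way to its product bond order, and O8-C4 has covered 25% of the way to its product bond order. The two forming bonds have made 35% of their change in bond order on average. The blind forecast that the transition state would be early holds: this is an early transition state.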